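The reaction as drawn is `O=C(C(F)(F)F)/[CH:9]=[S+:5]/[O-:3].COC(=O)CC[C:6]#[CH:7]>>COC(=O)CC[C:6]1=[CH:7][C@@H:9](C(=O)C(F)(F)F)[S:5][O:3]1`. On the left, C9 carries one hydrogen and a trifluoroacetyl group, and it is double-bonded to S5, which bears a formal plus charge and holds O3 with a formal minus charge. On the alkyne, C7 is the terminal carbon with its hydrogen, while C6 carries two methylene groups that end in the methyl ester. C9-C7 forms and O3-C6 forms, C9-S5 drops to a single bond, and C6-C7 drops from a triple to a double bond. The product has a ring of five atoms: C9, S5, O3, C6 and C7.

As drawn, from left to right, this step is a 1,3-dipolar cycloaddition of a sulfine (a thiocarbonyl oxide) to an alkyne. This sulfine has two forms, and this step starts from the one with the larger group on carbon across from the oxygen; its barrier and reaction energy count from that form alone.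

How high is the climb to the saddle point? Which kind of energy goes into that figure, and where does the count start?

Unless something else is named, barriers are counted from the separated molecules and given in electronic energy, in the gas phase, at ωB97M-V/def2-TZVP//B3LYP-D3(BJ)/def2-SVP. On that footing, the saddle point stands at a 20.6 kcal/mol barrier at ωB97M-V/def2-TZVP//B3LYP-D3(BJ)/def2-SVP in the gas phase, in electronic energy, above the separated molecules. The next rung of the ladder is a 22.0 kcal/mol barrier at ωB97M-V/def2-TZVP//B3LYP-D3(BJ)/def2-SVP in the gas phase, in electronic energy with zero-point energy, above the separated molecules.

The enthalpy of activation is the heat content of the transition state minus that of the starting molecules, with vibrational and thermal energy included. For this step the calculation finds a 21.3 kcal/mol barrier at ωB97M-V/def2-TZVP//B3LYP-D3(BJ)/def2-SVP in the gas phase, in enthalpy, above the separated molecules.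

Free energy comes next, and here the step shows a 36.4 kcal/mol barrier at ωB97M-V/def2-TZVP//B3LYP-D3(BJ)/def2-SVP in the gas phase, in free energy (harmonic, 1 atm), above the separated molecules. Treating the low modes after Grimme brings a 37.0 kcal/mol barrier at ωB97M-V/def2-TZVP//B3LYP-D3(BJ)/def2-SVP in the gas phase, in free energy (low modes after Grimme, 1 atm), above the separated molecules. The change of standard state brings a 34.5 kcal/mol barrier at ωB97M-V/def2-TZVP//B3LYP-D3(BJ)/def2-SVP in the gas phase, in free energy (harmonic, 1 M), above the separated molecules. With both changes made, the step stands at a 35.1 kcal/mol barrier at ωB97M-V/def2-TZVP//B3LYP-D3(BJ)/def2-SVP in the gas phase, in free energy (low modes after Grimme, 1 M), above the separated molecules.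

All of these figures start from the separated molecules. The two partners can also meet in a complex, and that minimum is a second zero. Starting there, the calculation shows a 26.4 kcal/mol barrier at ωB97M-V/def2-TZVP//B3LYP-D3(BJ)/def2-SVP in the gas phase, in electronic energy, above the complex of the two partners.

The functional used for the geometry gives its own gap between the two zeros. Counted from the complex of the two partners the barrier in electronic energy at B3LYP-D3(BJ)/def2-SVP in the gas phase is 11.3 kcal/mol higher than counted from the separated molecules. One caution: in a basis of this size each partner borrows the other's basis functions once the two are close, which lowers the complex and the transition state by a few kcal/mol against the separated molecules (basis-set superposition).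

The path then runs on to the product `COC(=O)CCC1=C[C@@H](C(=O)C(F)(F)F)SO1`. The step has a reaction energy of -55.6 kcal/mol at B3LYP-D3(BJ)/def2-SVP in the gas phase, in electronic energy, between the minima at the two ends of the path. It has a reaction energy of -48.7 kcal/mol at ωB97M-V/def2-TZVP//B3LYP-D3(BJ)/def2-SVP in the gas phase, in electronic energy, between the minima at the two ends of the path.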